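The step as drawn is `C[C:3]#[N+:9][CH-:6]/[C:10](C)=[C:7](/C1OCCO1)[CH3:5]>>C/[CH:3]=[N:9]/[CH:6]=[C:10](/C)[C:7](C1OCCO1)=[CH2:5]`. As drawn, from left to right, this step is a [1,6] shift of hydrogen from a methyl group, cis to the dipole on the far carbon of the vinyl group, to the nitrile carbon of a C-vinyl nitrile ylide, giving a 2-azatriene.

C3 carries a methyl group and is triple-bonded to N9, which bears the formal positive charge. N9 is joined to C6, a carbon with one hydrogen and the formal negative charge. Next along the chain, C10 carries a methyl group and a double bond to C7. C7 holds two groups: the methyl group C5, which supplies H5, and a five-membered dioxolane ring, attached through the carbon between its two oxygens.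

H5 passes from C5 to C3: H5-C5 breaks and H5-C3 forms. C5 becomes a methylene end, and C5-C7 rises to a double bond. C7-C10 drops to a single bond, and C10-C6 rises to a double bond. The carbon-nitrogen triple bond of the reactant is drawn as a double bond in the product, where C3 bears the former H5 beside its methyl group. The product shows no formal charge on any atom.

Each barrier stands above the reactant at its lowest located minimum; nothing was optimised in a solvent model: the gas-phase geometries are kept, and the energy in such a model is computed on them as they are; all barriers rest on electronic energies from B3LYP-D3(BJ)/def2-SVP. From a conductor-like polarizable continuum model of acetonitrile to the SMD (solvation model based on density) continuum model of acetonitrile this step's barrier goes from 13.4 kcal/mol to 14.1 kcal/mol, and the shift is +0.7 kcal/mol. In the class as counted, 166 steps, the median of the shifts is +0.6 kcal/mol, and +0.5 kcal/mol to +0.8 kcal/mol is the span of eight in ten; this step is not one of the counted; it lies within that span. With a further step of the class in view, add 0.6 kcal/mol to the value in the conductor-like model of acetonitrile, and the result estimates that step's barrier in the SMD model of acetonitrile; the margin that goes with the estimate is 0.2 kcal/mol (so far does the span reach from its median); the margin takes up the spread of the shift: how near a continuum model comes to a real solvent is another matter. This step's barrier by the rule is 13.4 kcal/mol plus 0.6 kcal/mol, which is 14.0 kcal/mol; computed in the SMD model of acetonitrile, the barrier is 14.1 kcal/mol, and that leaves 0.1 kcal/mol, inside the margin; with nothing added the gap would be 0.7 kcal/mol.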